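Look at the reactant `C[C@@H](CO)[NH:8][CH:4]=O` with me and read what sits where. N8 carries one hydrogen, H8, and a secondary carbon that bears a methyl group and a hydroxymethyl arm. C4 is the formyl carbon: it is joined to N8, doubly bonded to oxygen, and carries H4. The products are `C[C@@H](CO)[N:8]=[C:4]=O` and `[H][H]`. What has to happen? C4-H4 breaks, N8-H8 breaks, and H8-H4 forms. As drawn, N8-C4 rises to a double bond. The four reacting atoms N8, C4, H4 and H8 close a ring of four atoms at the transition state.

What would you say about this step with the structures alone in front of you? A forecaster tried just that. The forecaster reasoned that four-center losses of hydrogen from amides are costly because the two hydrogens are poorly aligned for a smooth transfer. It reasoned that the products offer no real energetic gain, so the climb should be very high. The forecaster thought the alkyl group on nitrogen would open no cheaper route, and it thought the hydroxyl group was too remote to relay a hydrogen. On the sequence, the forecaster pictured H4 swinging toward H8, so that H8-H4 would be built while N8-H8 was still intact. From that it inferred that the transition state would be late, with the hydrogen molecule expected to be almost assembled there. The forecaster pictured one crossing with no resting place on the way, so the path should run in one stage.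

Now walk the path from the reactant end. Two conventions come before anything else. For the energies, energies are given in electronic energy at B3LYP-D3(BJ)/def2-SVP in the gas phase, unless something else is named, and a barrier is counted from the minimum at the reactant end of the path. For the bonds, charges are IAO charges and bond orders are Wiberg bond orders in the IAO basis.

Where do the two hydrogens stand at the start of the stretch? Keep your eye on the gap between H4 and H8 and on the two bonds that anchor them: at 2% of the stretch of the path in which the bonds change the electronic energy at B3LYP-D3(BJ)/def2-SVP in the gas phase is 37.0 kcal/mol above the minimum at the reactant end of the path, with H8-H4 at 1.50 Å (bond order 0.01), C4-H4 at 1.24 Å (0.82), N8-H8 at 1.05 Å (0.83).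

How high is the top? The saddle point of this path stands for a barrier in electronic energy above the minimum at the reactant end of the path at B3LYP-D3(BJ)/def2-SVP in the gas phase that comes to 84.0 kcal/mol. A single-point energy on the same geometry yields a barrier in electronic energy above the minimum at the reactant end of the path at ωB97M-V/def2-TZVP//B3LYP-D3(BJ)/def2-SVP in the gas phase that comes to 85.7 kcal/mol. On the height of the climb, the blind forecast of 83.0 kcal/mol for the barrier in electronic energy above the minimum at the reactant end of the path at B3LYP-D3(BJ)/def2-SVP in the gas phase lies 1.0 kcal/mol under the calculated value and counts as a hit.

And where on the stretch is that top? The transition state lies at 43% of the stretch of the path in which the bonds change. The blind forecast that the transition state would be late does not hold: judged by how far the bond changes have come, the transition state is central.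

Do the two anchoring bonds let go one by one? In the calculation, along the path N8-H8 and C4-H4 change together. At the saddle point itself, N8-H8 is further along than H8-H4 at the transition state. Now the sequence of the new bond and the bond from nitrogen to hydrogen: the blind forecast that H8-H4 would change before N8-H8 along the path has the numbers leaning against it: they put N8-H8 ahead, though not by enough on every measure for a firm call.

Next look at the far end of the stretch. Ask yourself what is left between the hydrogen pair and the atoms N8 and C4 there: at 93% of the stretch of the path in which the bonds change the electronic energy at B3LYP-D3(BJ)/def2-SVP in the gas phase is 54.1 kcal/mol above the minimum at the reactant end of the path, with H8-H4 at 0.77 Å (bond order 0.86), C4-H4 at 1.95 Å (0.04), N8-H8 at 1.87 Å (0.02).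

One question remains: is there any pause between the two ends? As to the shape of the path, the blind forecast that the path would run in one stage holds: the path has a single stage.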